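What has to change in `CC(C)O[C:8]([CH-:3][N+:1]#[C:10]C)=[C:4](C)[CH3:6]>>CC(C)O/[C:8](=[CH:3]/[N:1]=[CH:10]/C)[C:4](C)=[CH2:6]`, and what can I say about the barrier of a step like this one?

Let us take it from the structures, bond by bond: H6-C10 forms and H6-C6 breaks. The step drawn here, read from left to right, is a [1,6] shift of hydrogen from a methyl group, cis to the dipole on the far carbon of the vinyl group, to the nitrile carbon of a C-vinyl nitrile ylide, giving a 2-azatriene.

Now look at the atoms around those two bonds. In the ylide, N1 carries the formal positive charge, and C3, a carbon with one hydrogen, carries the formal negative charge. N1 is triply bonded to C10, which also bears a methyl group. C3 is joined to C8, and C8 bears the oxygen of the isopropoxy group and a double bond to C4. C4 carries two methyl groups; C6 is one of them, with H6 among its three hydrogens. The azatriene has no formal charges. There C10 bears the former H6 and a methyl group and is doubly bonded to N1. C4-C8 drops to a single bond, C8-C3 rises to a double bond, and C6-C4 rises to a double bond. C6, with its two remaining hydrogens, is a methylene end.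

A solvent model enters by single points alone, on the geometries optimised in the gas phase; the barriers told here are electronic energies, all at B3LYP-D3(BJ)/def2-SVP; the zero of every barrier is the reactant at its lowest located minimum. For this step a barrier of 14.2 kcal/mol in a conductor-like polarizable continuum model of acetonitrile stands beside one of 14.8 kcal/mol in the SMD (solvation model based on density) continuum model of acetonitrile: the change of model shifts the barrier by +0.6 kcal/mol. Taking the 166 counted steps of the class together, the same change of model shifts the barrier by +0.6 kcal/mol in the median, and by +0.5 kcal/mol to +0.8 kcal/mol in eight of ten; this step, itself not counted, lies within that span. When a further step of the class is taken up, add 0.6 kcal/mol to the value in the conductor-like model of acetonitrile, and the result estimates that step's barrier in the SMD model of acetonitrile, in most cases within 0.2 kcal/mol, the farthest that the span runs from its median; the margin is on the shift alone, not on how true either model is. Put to this step, the rule gives 14.2 kcal/mol plus 0.6 kcal/mol, or 14.8 kcal/mol: to the tenth the barrier computed in the SMD model of acetonitrile; the barrier in the conductor-like model of acetonitrile, left as it is, lies 0.6 kcal/mol from the value computed in the SMD model of acetonitrile.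

How often such an estimate holds was counted on some computed cases of the class; for further cases it may hold less often.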